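The forecaster thought of an electrocyclic closure the moment it saw the chain. I start at the same place, with the structures.

The reactant is `[H]/[N:8]=[N:6]\[CH:2]=[CH:3]\N`. The chain has four atoms that matter: N8, N6, C2 and C3. N8 carries a hydrogen and is doubly bonded to N6. N6 is singly bonded to C2. C2 is doubly bonded to C3, and C3 carries the amino group. The product is `N[CH:3]1[NH:8][N:6]=[CH:2]1`. That is a ring of four atoms as drawn. What has to happen is plain from the two drawings. C3-N8 forms. C2-C3 drops to a single bond. C2-N6 rises to a double bond. N6-N8 drops to a single bond. C3 ends with four single bonds, still holding its amino group.

Now the reasoning from the structures alone. The forecaster reasoned that the two ends of the chain would have to twist toward one another. It reasoned that the conjugation of the chain would be disturbed while the new bond was still incomplete. The forecaster expected the closed ring to lie well above the open chain in energy. It argued that conjugation would be given up and that the lone pairs on the two neighbouring nitrogens would repel one another. From there the forecaster inferred that the transition state should look like the ring, with the forming bond already rather short. The forecaster thought the amino group on C3 might take something off the barrier. It judged that this help could not remove the cost of the closure itself. The expected barrier was therefore a high one.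

I move on to the computed path. I want the shape of it before anything else, and the path runs in one stage. At the saddle point the reacting atoms make a ring of four atoms, and the structure has a single imaginary frequency of 620i cm-1.

The new bond comes next. The optimised saddle point has C3-N8 measuring 2.08 Å at the transition state. For the distance, the forecast of 2.05 Å for C3-N8 came out 0.03 Å too short, which counts as a hit. For scale I note the end point, with C3-N8 measuring 1.52 Å at the product end of the path.

How far have the bonds come? One convention is needed here: bond orders are Wiberg bond orders in the IAO basis and charges are IAO charges, at B3LYP-D3(BJ)/def2-SVP. The new bond shows a C3-N8 bond order of 0.54 at the transition state. The chain bonds around it show a C2-C3 bond order of 1.15, a C2-N6 bond order of 1.73 and an N6-N8 bond order of 1.24. Put as progress, C3-N8 has covered 55% of the way to its product bond order. On the position along the path, the blind forecast that the transition state would be late does not hold: this is a central transition state.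

I look at the charges of the two atoms that join. The carbon end has -0.02 e on C3 at the reactant end of the path and -0.02 e on C3 at the transition state. The nitrogen end has -0.27 e on N8 at the reactant end of the path and -0.40 e on N8 at the transition state.

Energies remain. Another convention must be fixed: barriers are counted from the minimum at the reactant end of the path; unless something else is named they are given in electronic energy, in the gas phase, at M06-2X/def2-TZVP//B3LYP-D3(BJ)/def2-SVP. Between open chain and ring the calculation finds a 5.5 kcal/mol reaction energy in electronic energy between the minima at the two ends of the path at M06-2X/def2-TZVP//B3LYP-D3(BJ)/def2-SVP in the gas phase. Then the climb to the saddle point. One functional yields a barrier in electronic energy above the minimum at the reactant end of the path at B3LYP-D3(BJ)/def2-SVP in the gas phase that comes to 34.6 kcal/mol. A second one yields a barrier in electronic energy above the minimum at the reactant end of the path at ωB97M-V/def2-TZVP//B3LYP-D3(BJ)/def2-SVP in the gas phase that comes to 33.2 kcal/mol. The third, the one I keep, yields a barrier in electronic energy above the minimum at the reactant end of the path at M06-2X/def2-TZVP//B3LYP-D3(BJ)/def2-SVP in the gas phase that comes to 35.0 kcal/mol. The blind forecast of 44.0 kcal/mol for the barrier in electronic energy above the minimum at the reactant end of the path at M06-2X/def2-TZVP//B3LYP-D3(BJ)/def2-SVP in the gas phase came out 9.0 kcal/mol too high.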